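Look at the board: `O=[C:9]=[CH:4]Br.COc1ccccc1[CH:5]=[O:1]>>COc1ccccc1[C@H:5]1[C@@H:4](Br)[C:9](=O)[O:1]1`. What sits on the reacting atoms? One partner has C4 carrying a bromine and a hydrogen, with a double bond from C4 to C9, and C9 carries a doubly bonded oxygen. The other partner is an aldehyde: C5 bears a hydrogen and a benzene ring, and a double bond joins it to O1. What stands next to the reacting atoms? On the benzene ring, a methoxy group sits on the ring carbon beside the one that holds C5. The bromine, by contrast, sits directly on a reacting carbon. Neither partner carries a formal charge, and neither does the product.

Now read the right-hand side. The product as drawn holds a four-membered ring of three carbons and one oxygen. Walk around it: C5, C4, C9, O1 and back to C5. Which bonds are new? C4-C5 forms, and C9-O1 forms, and these two bonds join the partners at both ends. What becomes of the double bonds? C4-C9 drops to a single bond, and C5-O1 drops to a single bond. The oxygen on C9 keeps its double bond, and C9 ends as the carbonyl carbon of a cyclic ester, with O1 as the ring oxygen. The bromine stays on C4, and the benzene ring stays on C5. Count the neighbours: C5 starts with three and ends with four, and C4 does the same. C4 and C5 each end with four different groups: both are stereocentres as drawn.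

How high is the pass between the two partners and this ring?

Energies are electronic, at B3LYP-D3(BJ)/def2-SVP; the barrier is counted from the complex of the two partners; each number in a solvent rests on single points at the gas-phase geometries and is set against the gas phase; 0.5 kcal/mol or less counts as about the same. For this step the calculation gives a barrier of 19.2 kcal/mol in the gas phase. With the conductor-like model, acetonitrile lowers the barrier by 3.2 kcal/mol; toluene lowers it by 1.6 kcal/mol. With SMD, acetonitrile lowers the barrier by 3.9 kcal/mol; toluene lowers it by 1.9 kcal/mol. Between the conductor-like model and SMD the barrier differs most for acetonitrile: by 0.7 kcal/mol, SMD's being the lower. By charge is meant the IAO charge. The labelled atoms are, as drawn, the aldehyde carbon C5, the aldehyde oxygen O1, the bromine-bearing carbon C4 and the carbonyl carbon C9: C4-C5 and C9-O1 form, while C4-C9 and C5-O1 each drop to a single bond. The labelled atoms bear 0.13 e less charge, whatever its sign, at the transition state than at the reactant end of the path. Take 100 steps computed alike whose labelled atoms bear over 0.10 e less charge, signs aside, at the transition state: acetonitrile in the conductor-like model lowers the barrier in 30 of them, leaves it about the same in 35 and raises it in 35; this step is among the 30 with the lower barrier; in SMD acetonitrile lowers this step's barrier.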